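Which barrier does the step `C=[CH:8][NH:7]/[CH:1]=[N:5]/C>>[H]/[N:7]=[CH:1]/[N:5](C)[CH:8]=C` have in two kinds of calculation, where does it stand among the steps of its class, and what is to be allowed for on a next step of that class? A vinyl group sits on N7 of the reactant `C=[CH:8][NH:7]/[CH:1]=[N:5]/C`, attached through C8 beside one hydrogen; a methyl group sits on N5; and C1, the carbon between the two nitrogens, bears one hydrogen. The steps of one class all share one pattern of changing bonds between the same elements; in this step a carbon-nitrogen bond forms, a carbon-nitrogen bond breaks, a carbon-nitrogen single bond becomes a double bond and a carbon-nitrogen double bond becomes a single bond; the members are steps that start from one molecule, taken from two public data sets and computed anew. The sorting looks at the changing bonds and at which of them share an atom, at nothing beyond in the molecule; the members hold up to 9 non-hydrogen atoms. The reactant is an amidine: N7-C1 is drawn as a single bond and C1-N5 as a double bond. C8 and N5 stand three bonds apart in the reactant, along the path through N7 and C1. The vinyl group passes from one nitrogen to the other. C8-N5 forms and N7-C8 breaks in the same step. N7-C1 rises to a double bond and C1-N5 drops to a single bond. At the saddle point the reacting atoms C8, N7, C1 and N5 form a ring of four atoms. The product `[H]/[N:7]=[CH:1]/[N:5](C)[CH:8]=C` is again an amidine, with N5 bearing the vinyl and the methyl group and N7 bearing a lone hydrogen. On geometries from B3LYP-D3(BJ)/def2-SVP throughout: electronic energies in the gas phase, with barriers from the minimum at the reactant end of the path. From M06-2X/def2-TZVP to ωB97M-V/def2-TZVP this step's barrier goes from 63.2 kcal/mol to 61.6 kcal/mol: by -1.6 kcal/mol. For that change the class's median is -1.7 kcal/mol over 83 steps computed alike; eight of ten lie between -2.7 kcal/mol and -1.2 kcal/mol; this step lies inside that span. The barrier at M06-2X/def2-TZVP with the class's median added came within 1.0 kcal/mol of the barrier at ωB97M-V/def2-TZVP in eight of ten or more of these steps: allow for as much on a next step of the class. With nothing added this step's barriers at M06-2X/def2-TZVP and at ωB97M-V/def2-TZVP lie 1.6 kcal/mol apart; once the median is added the distance is 0.1 kcal/mol (the sum: 61.5 kcal/mol): within the allowance. The 83 steps counted include this step.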